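Which groups sit on or next to the reacting atoms in `c1ccc([N+:1](=[CH2:8])[O-:6])cc1.CC/[CH:3]=[CH:7]/C=O>>CC[C@H:3]1[CH2:8][N:1](c2ccccc2)[O:6][C@@H:7]1C=O`?

The step drawn here, read from left to right, is a 1,3-dipolar cycloaddition of a nitrone to an alkene.

In the nitrone, N1 carries a phenyl ring and a formal positive charge. It is bonded to O6, which has a formal negative charge, and it is joined by a double bond to C8, a methylene end with two hydrogens and no substituent. In the other molecule the double bond C3-C7 is drawn trans. C3 bears an ethyl group and one hydrogen. C7 bears one hydrogen and an aldehyde group, so the carbonyl of that group stands right beside a reacting atom.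

Which atom of one molecule meets which atom of the other? The methylene end of the nitrone goes to the carbon with the ethyl group: C8-C3 forms. The nitrone oxygen goes to the carbon with the aldehyde group: O6-C7 forms.

What becomes of the two double bonds at the reacting atoms? C8-N1 drops to a single bond, and C3-C7 drops to a single bond, in the same step as the two new bonds.

What shape does the saddle point have? The reacting atoms form a ring of five atoms there, and the transition state is the exo one, with the aldehyde carbonyl s-cis to the reacting C3-C7 double bond.

What is new in the product? A saturated ring of five atoms now holds O6, N1, C8, C3 and C7. Neither formal charge remains, the phenyl ring stays on N1, and the ethyl and aldehyde groups hang from the ring at C3 and C7, which are drawn as stereocentres.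

Barriers from the complex of the two partners, in electronic energy, in the gas phase, on geometries optimised at B3LYP-D3(BJ)/def2-SVP. The two molecules first bind to a complex that lies 6.6 kcal/mol below them at M06-2X/def2-TZVP; from the separated molecules the saddle point stands at 7.7 kcal/mol: the barriers here count from the complex, where the climb starts. Between M06-2X/def2-TZVP and ωB97M-V/def2-TZVP this step's barrier moves by -1.0 kcal/mol: from 14.3 kcal/mol to 13.3 kcal/mol. Over 386 steps of the class, computed alike, that change has a median of -0.7 kcal/mol; its middle eight tenths run from -1.1 kcal/mol to -0.1 kcal/mol: this step lies inside that span. Add the class's median to a barrier at M06-2X/def2-TZVP: in eight of ten or more of these steps the sum lay within 0.6 kcal/mol of the barrier at ωB97M-V/def2-TZVP; on a next step of the class allow for as much. On this step itself 14.3 kcal/mol with the median added gives 13.6 kcal/mol, 0.3 kcal/mol from the 13.3 kcal/mol at ωB97M-V/def2-TZVP: within that allowance; without the median added the miss is 1.0 kcal/mol; this step is one of the 386 steps counted.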